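`[H]/[O+:5]=[C-:7]\C(C)C(N)N.[H][H]`

Let us start with the bookkeeping of bonds. C7-Ha forms, C7-Hb forms, and Ha-Hb breaks. Here is the whole step as drawn: `[H]/[O+:5]=[C-:7]\C(C)C(N)N.[H][H]>>CC(C(N)N)[CH2:7][OH:5]`. Look at the first reactant, `[H]/[O+:5]=[C-:7]\C(C)C(N)N`. C7 carries a formal negative charge and has two neighbours, O5 and the carbon of the chain; O5 carries the formal positive charge and its own hydrogen. The second reactant is `[H][H]`, and both of its atoms end up on C7 in `CC(C(N)N)[CH2:7][OH:5]`. What happens to C7-O5? As drawn, it drops to a single bond. Which atoms make up the ring at the saddle point? C7, Ha and Hb, three atoms, while C7-O5 lies outside that ring.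

Now you need an energy, and an energy needs a convention. Here it is: the level is B3LYP-D3(BJ)/def2-SVP in the gas phase and the energies are given in electronic energy, unless something else is named; a barrier is counted from the separated molecules. The saddle point and the minima on both sides were optimised at that level, and every other level named below is a single point on those structures.

Two things are open. What does the dispersion term do to this barrier? And what does the change of level do to it?

Take the dispersion term by itself to begin with: at B3LYP-D3(BJ)/def2-SVP, in electronic energy, the D3(BJ) dispersion term lowers the barrier, counted from the separated molecules, by 2.1 kcal/mol. Then turn to the other level you will meet for this saddle point: in electronic energy in the gas phase, the change from B3LYP-D3(BJ)/def2-SVP to ωB97M-V/def2-TZVP//B3LYP-D3(BJ)/def2-SVP raises the barrier, counted from the separated molecules, by 8.1 kcal/mol.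

How high, then, is the barrier in each case? Computed for this one saddle point, the barrier in electronic energy above the separated molecules in the gas phase, always with the saddle point and the minima on both sides as optimised at B3LYP-D3(BJ)/def2-SVP, comes to 9.7 kcal/mol at B3LYP-D3(BJ)/def2-SVP, 11.8 kcal/mol at B3LYP/def2-SVP and 17.8 kcal/mol at ωB97M-V/def2-TZVP.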